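On the left stand two molecules. In `C=C[C:9]#[N+:8][O-:1]` the carbon C9 carries a vinyl group and is drawn triply bonded to N8; N8 bears the formal positive charge and is joined to O1, which bears the formal negative charge. The chain C9, N8, O1 thus has a carbon at one end and an oxygen at the other, with the vinyl group next to the carbon end. In `[CH2:5]=[S:3]` the carbon C5 is a methylene end, drawn doubly bonded to S3, and S3 carries nothing else. The reaction as drawn is `C=C[C:9]#[N+:8][O-:1].[CH2:5]=[S:3]>>C=C[C:9]1=[N:8][O:1][CH2:5][S:3]1`. As drawn, from left to right, this step is a 1,3-dipolar cycloaddition of a nitrile oxide to a thiocarbonyl group.

Two bonds form: C9-S3 links the carbon end of the chain to the sulfur, and O1-C5 links the oxygen end to the methylene carbon. Round the new ring the atoms run C9, N8, O1, C5, S3 and back to C9. S3-C5 drops to a single bond, and C9-N8 is drawn double on the right. Both formal charges are gone from the right-hand side. The product `C=C[C:9]1=[N:8][O:1][CH2:5][S:3]1` holds a ring of five atoms, and the vinyl group stays on C9 as a substituent outside that ring.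

What the drawing leaves open concerns the path from the left side to the right, and energies and bond orders are needed to follow it. What follows is electronic energy at B3LYP-D3(BJ)/def2-SVP in the gas phase wherever nothing else is named, with each barrier counted from the complex of the two partners. The bond orders are of Wiberg's kind, in the IAO basis. The four atoms to keep in view are C9, S3, O1 and C5.

Where does the transition state lie? The transition state lies at 34% of the stretch of the path in which the bonds change. At this point the distances to look at are those of C9-S3 and O1-C5. 34% into the stretch of the path in which the bonds change, the electronic energy at B3LYP-D3(BJ)/def2-SVP in the gas phase stands at 4.3 kcal/mol above the complex of the two partners; C9-S3 is 2.51 Å long (bond order 0.25), O1-C5 is 2.27 Å long (0.25). For the step as a whole the calculation gives a 4.3 kcal/mol barrier in electronic energy above the complex of the two partners at B3LYP-D3(BJ)/def2-SVP in the gas phase. Beside it stands a 5.7 kcal/mol barrier in electronic energy above the complex of the two partners at ωB97M-V/def2-TZVP//B3LYP-D3(BJ)/def2-SVP in the gas phase.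

How far have the two forming bonds come at this saddle point? The two forming bonds have made 23% of their change in bond order at the transition state, on average: by that measure (under 40% early, over 60% late) it is early; where it lies on the way, in per cent of the stretch, is another measure. The path has a single stage.

Toward the close of the stretch, the bonds to look at are again C9-S3 and O1-C5. 96% into the stretch of the path in which the bonds change, the electronic energy at B3LYP-D3(BJ)/def2-SVP in the gas phase stands at 32.0 kcal/mol below the complex of the two partners; C9-S3 is 1.93 Å long (bond order 0.94), O1-C5 is 1.50 Å long (0.90). At 96% of that stretch the path is not yet at its end: the energy there lies 5.1 kcal/mol above the minimum at the product end of the path. The step has a reaction energy of -37.1 kcal/mol in electronic energy between the minima at the two ends of the path at B3LYP-D3(BJ)/def2-SVP in the gas phase. For steps of this kind the more reliable ωB97M-V/def2-TZVP puts the reaction energy about 10 kcal/mol lower than B3LYP-D3(BJ)/def2-SVP does, which would make it about -47 kcal/mol for this step.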